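`CC[N+:6]([BH-:1](C)C)=[C:7](C)C>>CC[N:6]([B:1](C)C)[CH:7](C)C`

`C[BH-:1](C)[N+:6](C(F)F)=[C:7](C)C>>C[B:1](C)[N:6](C(F)F)[CH:7](C)C`

Each of the two reactions drawn here, read from left to right, is a hydride shift from boron to carbon in the Lewis adduct of a borane and an imine.

What stays the same in both reactions is the core. B1 carries two methyl groups and the hydrogen H1, and it is bonded to N6. N6 is joined by a double bond to C7, which carries two methyl groups of its own. As drawn, B1 bears the negative formal charge and N6 the positive one. The ethyl member and the difluoromethyl member make the same changes: B1-H1 breaks, H1-C7 forms, and C7-N6 drops to a single bond.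

The one group that changes stands on N6. In the ethyl member it is an ethyl group; in the difluoromethyl member it is a carbon bearing two fluorines and one hydrogen, with each fluorine two bonds from N6. This group is on neither B1 nor C7, the two atoms that trade H1, but it is next to both, through N6. Its own bonds stay untouched.

Each product is a neutral aminoborane with no formal charges. C7 has become the middle carbon of an isopropyl group, and B1 has three bonds, to two methyl groups and N6. N6 carries that isopropyl group, the dimethylboryl group, and the ethyl or difluoromethyl group.

The geometries come from B3LYP-D3(BJ)/def2-SVP for both levels; both members' barriers are counted from the reactant at its lowest located minimum; the kind of energy and the medium stay the same throughout: electronic energy, in the gas phase; which barrier is the lower is said only for gaps over 1.0 kcal/mol.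

The ethyl member's barrier stands at 25.6 kcal/mol and the difluoromethyl member's at 20.7 kcal/mol at B3LYP-D3(BJ)/def2-SVP; the difluoromethyl member's is the lower by 4.9 kcal/mol.

For the ethyl member the barrier at ωB97M-V/def2-TZVP is 25.1 kcal/mol, for the difluoromethyl member it is 21.4 kcal/mol: the two lie 3.7 kcal/mol apart, and the difluoromethyl member has the lower barrier.

Set against B3LYP-D3(BJ)/def2-SVP, ωB97M-V/def2-TZVP moves the ethyl member's barrier by -0.5 kcal/mol and the difluoromethyl member's by +0.7 kcal/mol; with its sign, as the difluoromethyl member's barrier less the ethyl member's, the gap reads -4.9 kcal/mol and then -3.7 kcal/mol: a move of 1.2 kcal/mol.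

For the 115 pairs counted in this class, which 80 reactions make up, a gap moves by 0.8 kcal/mol in the median where a barrier moves by 0.7 kcal/mol (sizes alone), and by 1.5 kcal/mol or less in eight pairs of ten; the order that is called at B3LYP-D3(BJ)/def2-SVP, in 75 pairs, stands at ωB97M-V/def2-TZVP in 65, is turned round in none and is too close to call in 10; this pair is among those counted.

Turning to a further pair of the class, the gap at B3LYP-D3(BJ)/def2-SVP stands for the gap at ωB97M-V/def2-TZVP, give or take 1.5 kcal/mol in eight cases of ten; a barrier's own median move, 0.7 kcal/mol, does not exceed a gap's 0.8 kcal/mol; the 1.5 kcal/mol comes from the spread of the gaps' moves and says nothing of the error of either level.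

For this pair the gap's move is 1.2 kcal/mol: within the 1.5 kcal/mol that covers eight cases of ten; and the order stands: the lower barrier is the difluoromethyl member's at B3LYP-D3(BJ)/def2-SVP and at ωB97M-V/def2-TZVP.

How often such an estimate holds was counted on some computed cases of the class; for further cases it may hold less often.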